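As drawn in `CC(C)C[C:3]1=[CH:8][CH2:2][N:9]=[N:6][C@H:7]1C>>CC(C)C/[C:3]([CH:8]=[CH2:2])=[CH:7]\C.[N:9]#[N:6]`, an isobutyl group sits on C3 and a methyl group on C7, the neighbouring ring carbon, which also carries one hydrogen and is a stereocentre. C8, the other end of the double bond at C3, bears one hydrogen, and C2 next to it is a methylene carbon with no further group. C2 is bonded to N9 and C7 to N6, and neither nitrogen carries a substituent. The reactant is a single six-membered ring of four carbon atoms and two adjacent nitrogen atoms, with one carbon-carbon double bond and one nitrogen-nitrogen double bond. In the reaction C2-N9 and C7-N6 break, which opens the ring and frees the two nitrogen atoms as dinitrogen, where N6-N9 rises to a triple bond. On the carbon side, C2-C8 rises to a double bond, C3-C7 rises to a double bond and C8-C3 drops to a single bond. In the open-chain product C2 is a terminal methylene, C7 a double-bond carbon bearing its methyl group and one hydrogen, and C3 the carbon that joins the two new double bonds.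

This reaction's class has a card (a summary in numbers, counted over reactions of one class), which rests on 42 reactions of our own computing; each is, as drawn, a retro-Diels-Alder loss of dinitrogen from a 3,6-dihydropyridazine to a diene; without exception they start from a 3,6-dihydropyridazine with groups beside nitrogen and on the double bond; the card takes, of each reaction, the path that forms the new stereogenic double bond in the (E) form. The setting: electronic energy, ωB97M-V/def2-TZVP//B3LYP-D3(BJ)/def2-SVP, the gas phase; a barrier is measured from the minimum at the reactant end of the path. The barriers on the card centre on a median of 12.5 kcal/mol and, for eight of ten, stay between 9.9 kcal/mol and 16.7 kcal/mol. The card checks itself: one member is left out and estimated by the median of the rest, and so each in turn; the mean miss is 2.3 kcal/mol, and for 45% of the members the estimate comes within two kcal/mol. For this reaction, left out of the count, the card says 12.6 kcal/mol. 12.0 kcal/mol is the barrier from this reaction's own calculation. Held against the range that eight in ten of the card's barriers fill, this barrier lies inside it. The estimate came out 0.6 kcal/mol too high, a miss smaller than the card's mean error of 2.3 kcal/mol. Of the two breaking bonds the card counts, in each reaction, the shorter and the longer; at the saddle point, in eight of ten of the card's reactions the shorter breaking bond (C2-N9 here) measures between 1.66 Å and 1.85 Å; the card's estimate is 1.76 Å, the calculated length 1.81 Å; in eight of ten of the card's reactions the longer breaking bond (C7-N6 here) measures between 1.85 Å and 1.96 Å; the card's estimate is 1.89 Å, the calculated length 1.85 Å.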